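The bonds to be made and broken are named by the atom labels of the reaction `[CH:2]#[N+:3][NH-:1].C1CC([CH:7]=[CH2:6])C1>>C1CC([C@@H:7]2[CH:2]=[N:3][NH:1][CH2:6]2)C1`. As drawn, from left to right, this step is a 1,3-dipolar cycloaddition of a nitrile imine to an alkene. Two bonds have to be made, C2-C7 and N1-C6, and no bond of either reactant breaks outright. The other changes lie inside the two reactants: C2-N3 drops from a triple to a double bond, and C7-C6 drops from a double to a single bond. N3-N1 is drawn as a single bond on both sides of the arrow.

The nitrile imine `[CH:2]#[N+:3][NH-:1]` is a chain of three heavy atoms, C2, N3 and N1. C2 carries one hydrogen and is triply bonded to N3, which bears the formal positive charge. N1 carries one hydrogen and bears the formal negative charge. These two hydrogens are the only substituents of the chain. The two ends of the chain, C2 and N1, take up the new bonds, and N3, in the middle, gains no new partner. The alkene `C1CC([CH:7]=[CH2:6])C1` has a methylene end, C6, with two hydrogens, and C7, which carries one hydrogen and a cyclobutane ring. That ring has four carbons, one of them bonded to C7, and none of its bonds changes. As drawn, the carbon end of the nitrile imine is joined to the substituted alkene carbon C7, and the nitrogen end to the methylene carbon C6. At the saddle point the reacting atoms C2, N3, N1, C6 and C7 form a ring of five atoms.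

The product `[CH:2]1=[N:3][NH:1][CH2:6][C@@H:7]1C1CCC1` is neutral and holds a new five-membered ring. In that ring C2 bears its hydrogen and a double bond to N3, N1 bears its hydrogen and the new bond to the methylene carbon C6, and C7 is a stereocentre, drawn in one configuration, with one hydrogen and the cyclobutane ring.

In this class two molecules meet at the saddle point; level, geometries and harmonic frequencies: B3LYP-D3(BJ)/def2-SVP; ideal gases, 298.15 K, 1 atm each; barriers count from the separated molecules. Added here are the changes in zero-point energy and thermal enthalpy and the entropy term, which is minus the temperature times the change in entropy. The barrier goes from 5.1 kcal/mol in electronic energy to 18.0 kcal/mol in free energy: by +12.9 kcal/mol. By itself the entropy term is +12.3 kcal/mol: two molecules that moved freely are one unit at the saddle point, and that motion is now vibration. Four in five of 176 counted reactions of the class show a correction from +12.5 kcal/mol to +14.3 kcal/mol, median +13.2 kcal/mol; here it lies inside that range. A margin of 1.1 kcal/mol around the electronic barrier plus 13.2 kcal/mol took in at least four in five of these reactions: keep it for a further reaction. For this reaction the sum is 18.3 kcal/mol, the computed barrier 18.0 kcal/mol: a gap of 0.3 kcal/mol, inside the margin.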